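Groups on and next to the reacting atoms can be read straight from the drawn reaction, `C#[C:4][C:6](N)=O.C/[CH:3]=[CH:8]\N>>C#[C:4][CH:3](C)[CH:8](N)[C:6](N)=O`. By its class are meant the steps of two public data sets, computed anew, that share its pattern of bonds formed, broken and changed in order between the same elements. One reactant, propiolamide `C#[C:4][C:6](N)=O`, is a primary amide whose carbonyl carbon C6 bears the carbonyl oxygen, an amino group and C4. C4 is the inner carbon of a terminal triple bond, and its single bond to C6 links that triple bond directly to the amide group. The other reactant, `C/[CH:3]=[CH:8]\N`, is a primary enamine: C3 and C8 are the two ends of its carbon-carbon double bond. C3 bears a methyl group and one hydrogen, and C8 bears an amino group and one hydrogen. The terminal carbon of the triple bond, the carbonyl oxygen and the two nitrogens carry no label and stand outside the bonds that change. Two bonds form and one breaks in this step: C8-C6 forms, joining the carbonyl carbon to the amino-bearing end of the double bond; C3-C4 forms, joining the inner alkyne carbon to the methyl-bearing end; and C6-C4 breaks, parting the carbonyl carbon from the alkyne. C8-C3 drops to a single bond. At the saddle point the reacting atoms C3, C4, C6 and C8 form a ring of four atoms. In the product, `C#[C:4][CH:3](C)[CH:8](N)[C:6](N)=O`, C3 and C8 stand between C4 and C6 in an open chain. C3 now bears the ethynyl group, and C8 bears the amide group beside its amino group; each of these two carbons carries four different substituents, and the drawing assigns neither a configuration. The triple bond and the amide group remain whole. Electronic energies in the gas phase, barriers from the separated molecules; both levels on geometries from B3LYP-D3(BJ)/def2-SVP. This step's barrier reads 72.2 kcal/mol at M06-2X/def2-TZVP and 70.8 kcal/mol at ωB97M-V/def2-TZVP, a move by -1.4 kcal/mol. Its class, 189 steps computed alike, has a median of +0.1 kcal/mol for that change, with eight of ten from -1.0 kcal/mol to +1.5 kcal/mol: this step lies under the lower end of that span. A small median move, +0.1 kcal/mol: what counts on a next step of this class computed alike is the allowance, 1.4 kcal/mol around the barrier at M06-2X/def2-TZVP with the median added: it held in eight of ten or more of these steps. This step's own sum, 72.3 kcal/mol, misses its barrier at ωB97M-V/def2-TZVP by 1.5 kcal/mol: more than the allowance; without the median added the miss is 1.4 kcal/mol; this step is itself among the 189 steps counted.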